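`CC(=O)O[C@:2]1(C)[CH2:3][CH:9]=[N:7]1>>CC(=O)O/[C:2](C)=[N:7]/[CH:9]=[CH2:3]`

`C[Si](C)(C)C[C@@:2]1(C)[CH2:3][CH:9]=[N:7]1>>C[Si](C)(C)C/[C:2](C)=[N:7]/[CH:9]=[CH2:3]`

One class holds both reactions shown: taken from left to right as drawn, either one is a four-electron ring opening of a 1-azetine.

The single change between the two structures is the group on C2: the acetoxy member carries an acetoxy group there, bound through an oxygen atom, and the (trimethylsilyl)methyl member carries a (trimethylsilyl)methyl group, bound through its methylene carbon. Each left-hand side is a four-membered ring of three carbons and one nitrogen. Around that ring the atoms run C2, C3, C9, N7 and back to C2; C3 is a methylene carbon, C9 bears one hydrogen and is double-bonded to N7, and C2 bears a methyl group beside the changed group. Each right-hand side is an open chain, with C2, N7, C9 and C3 in a row and C3 as a methylene end. The C3-C2 bond breaks, and with it the ring is gone. C9-N7 drops to a single bond, N7-C2 rises to a double bond and C3-C9 rises to a double bond. The changed group stands on C2 on both sides, directly on an atom whose bonds change: as a substituent of a ring atom on the left and of a chain atom on the right.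

The reaction energies compared are electronic ones, for the gas phase; lower means more negative or less positive, and a lower member is named only where the two differ by more than 1.0 kcal/mol; the four numbers rest on the structures optimised at B3LYP-D3(BJ)/def2-SVP; one definition serves both members: right-hand side less left-hand side, taken between the reactant and the product, each at its lowest located minimum.

The acetoxy member's reaction energy at M06-2X/def2-TZVP amounts to -6.9 kcal/mol, the (trimethylsilyl)methyl member's to -9.3 kcal/mol, so that the (trimethylsilyl)methyl member lies 2.4 kcal/mol lower.

Taken at ωB97M-V/def2-TZVP, the reaction energy is -4.7 kcal/mol in the acetoxy member's case and -7.0 kcal/mol in the (trimethylsilyl)methyl member's; the difference comes to 2.3 kcal/mol, and the lower value belongs to the (trimethylsilyl)methyl member.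

The difference, the (trimethylsilyl)methyl member's reaction energy less the acetoxy member's, is what a formal exchange would cost or give: the (trimethylsilyl)methyl member's reaction forwards together with the acetoxy member's backwards.

The shifts from M06-2X/def2-TZVP to ωB97M-V/def2-TZVP are +2.2 kcal/mol (the acetoxy member) and +2.3 kcal/mol (the (trimethylsilyl)methyl member); the difference was -2.4 kcal/mol and becomes -2.3 kcal/mol: a change of 0.1 kcal/mol.

From 336 reactions of this class 399 pairs were formed and counted: a reaction energy shifts by 2.1 kcal/mol in the median, a difference by 0.2 kcal/mol (sizes only); eight in ten differences change by 0.6 kcal/mol at most; of 296 pairs with a lower member at M06-2X/def2-TZVP, that member is still the lower at ωB97M-V/def2-TZVP in 273, the other one in none, and the call is too close in 23; this pair is part of that count.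

Looking ahead to the next pair of this class, estimate the difference at ωB97M-V/def2-TZVP by the one at M06-2X/def2-TZVP; eight times out of ten the two lie within 0.6 kcal/mol; in 273 of the 296 ranked pairs the lower member stays the same; the 0.2 kcal/mol of a difference compares with 2.1 kcal/mol for a reaction energy on its own: at least double; the counts compare one setting with the other and give no verdict on either level.

Carried over unchanged, this pair's difference would be off by 0.1 kcal/mol, within the 0.6 kcal/mol allowed; the (trimethylsilyl)methyl member stays the lower member, at M06-2X/def2-TZVP and at ωB97M-V/def2-TZVP.

How often such an estimate holds was counted on some computed cases of the class; for further cases it may hold less often.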